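I start where the forecaster started. It could see the structures, the bonds that change, the level and the medium. It could see no number from the calculation: no length and no energy.

Here is what it had in front of it: `[CH:3]#[N+:5][CH2-:7].COC(=O)O[C:8]1=[CH:6]CCCC1>>COC(=O)O[C@:8]12CCCC[C@H:6]1[CH:3]=[N:5][CH2:7]2`. As drawn, from left to right, this step is a 1,3-dipolar cycloaddition of a nitrile ylide to an alkene. Partner A is `[CH:3]#[N+:5][CH2-:7]`, which bears C3, N5 and C7, and partner B is `COC(=O)O[C:8]1=[CH:6]CCCC1`, which bears C6 and C8.

I read the drawing. Partner A is a chain of three heavy atoms, with N5 in the middle, C3 at one end and C7 at the other. Partner B is a six-membered ring with one double bond. That double bond joins C6 and C8, and C8 carries the carbonate oxygen. Two bonds form: C3-C6 and C7-C8. C6-C8 drops to a single bond, and C3-N5 drops from a triple to a double bond. The product has a six-membered ring fused to a five-membered ring that holds the nitrogen.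

Now the forecaster's reasoning. The forecaster reasoned that the main interaction would run from the filled orbital of partner A to the empty orbital of partner B. It thought that partner B would be electron-rich and that its empty orbital would lie high. It concluded that the match should be only moderate. It expected the ring alkene and the carbonate on C8 to add some cost. From these the forecaster inferred a height for the barrier above the complex of the two partners.

For the lengths, the forecaster reasoned that the C7-C8 contact would carry the main orbital interaction. It expected the substituted C8 to temper that advance. It guessed C7-C8 to be somewhat shorter than C3-C6 at the transition state.

For the look of the saddle point, the forecaster argued that turning a dipole into two new sigma bonds and a ring should release a great deal of energy. It concluded that the transition state should come early.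

I turn to the calculation and begin with geometry. The saddle point has a single imaginary frequency of 463i cm-1. Of the stretching of the two forming bonds in the imaginary mode, C3-C6 makes up 47%.

I take the bond to C6. The optimised structure has C3-C6 at 2.35 Å at the transition state. The forecast of 2.45 Å for C3-C6 is 0.10 Å longer than the calculated value and counts as a hit.

Now the bond to C8. This contact stands with C7-C8 at 2.42 Å. The forecast of 2.30 Å for C7-C8 is 0.12 Å shorter than the calculated value and counts as a hit. But the guess that C7-C8 would be shorter than C3-C6 does not hold.

Where do these two bonds finish? For comparison I take C3-C6 at 1.51 Å at the product end of the path and C7-C8 at 1.56 Å.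

How far have they come at the saddle point? I fix the terms. By bond order is meant the Wiberg bond order in the IAO basis, by charge the IAO charge, at B3LYP-D3(BJ)/def2-SVP. The forming bonds show a C3-C6 bond order of 0.28 at the transition state and a C7-C8 bond order of 0.26. The bonds of the old framework answer with a C6-C8 bond order of 1.59 and an N5-C7 bond order of 1.45. The two forming bonds have made 27% of their change in bond order on average. The step has a synchronicity of 0.98 at the transition state. As to position on the path, the blind forecast that the transition state would be early holds: the saddle point is early.

I commit to that and follow the path as a whole. Along the path the bonds change in one stage, and along the path C3-C6 and C7-C8 change together.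

Charge is next. At C3 I compare a charge of -0.22 e on C3 at the reactant end of the path with a charge of -0.12 e on C3 at the transition state. At C7 the pair is a charge of -0.28 e on C7 at the reactant end of the path and a charge of -0.22 e on C7 at the transition state.

Now the frontier orbitals. Partner A has the HOMO of partner A at -5.8 eV at B3LYP-D3(BJ)/def2-SVP and the LUMO of partner A at -0.5 eV at B3LYP-D3(BJ)/def2-SVP. Partner B has the HOMO of partner B at -6.6 eV at B3LYP-D3(BJ)/def2-SVP and the LUMO of partner B at 0.3 eV at B3LYP-D3(BJ)/def2-SVP. The gap from the HOMO of partner A to the LUMO of partner B at B3LYP-D3(BJ)/def2-SVP, 6.1 eV, and the gap from the HOMO of partner B to the LUMO of partner A at B3LYP-D3(BJ)/def2-SVP, 6.2 eV, are about the same.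

I need energies now. The level is ωB97M-V/def2-TZVP//B3LYP-D3(BJ)/def2-SVP in the gas phase, the energies are given in electronic energy and a barrier is counted from the complex of the two partners, unless something else is named.

What does distorting the partners cost? The electronic distortion energy of partner A at B3LYP-D3(BJ)/def2-SVP in the gas phase, 13.6 kcal/mol, is larger than that of partner B, 9.3 kcal/mol. Against that stands an electronic interaction energy of -13.1 kcal/mol between the two distorted partners at the transition state at B3LYP-D3(BJ)/def2-SVP in the gas phase.

The step as a whole has a reaction energy that comes to -69.7 kcal/mol in electronic energy between the minima at the two ends of the path at ωB97M-V/def2-TZVP//B3LYP-D3(BJ)/def2-SVP in the gas phase.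

Last comes the height of the pass. A first figure is a 9.9 kcal/mol barrier in electronic energy above the separated molecules at B3LYP-D3(BJ)/def2-SVP in the gas phase. The final figure is a 17.1 kcal/mol barrier in electronic energy above the complex of the two partners at ωB97M-V/def2-TZVP//B3LYP-D3(BJ)/def2-SVP in the gas phase. The blind forecast of 13.0 kcal/mol for the barrier in electronic energy above the complex of the two partners at ωB97M-V/def2-TZVP//B3LYP-D3(BJ)/def2-SVP in the gas phase lies 4.1 kcal/mol under the calculated value.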